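Student: If a paper quotes one barrier for this rearrangement, how far does that number depend on the level of theory that was used?

Tutor: Begin with the bonds. In `CC(C)C[C@H:4]([O:8][CH:9]=[CH2:5])[CH:1]=[CH2:2]` the bond C5-C2 forms between the two methylene ends, and the bond O8-C4 breaks. Around these two events the double bonds change places. C9-O8 rises to a double bond, and so the aldehyde group of the product appears. C4-C1 rises to a double bond as well. C5-C9 drops to a single bond, and C1-C2 drops to a single bond. The isobutyl group on C4 takes no part in any of this and is carried along unchanged. The outcome is `CC(C)C/[CH:4]=[CH:1]\[CH2:2][CH2:5][CH:9]=[O:8]`. At the saddle point the reacting atoms form a ring of six atoms, and its shape is a chair.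

That saddle point, and the minima on both sides of it, were optimised at B3LYP-D3(BJ)/def2-SVP in the gas phase. Every other level is a single point on those same structures. What remains open is this: how high is the barrier at the geometry's own level, and what does each of the other levels make of it?

A convention comes before any energy: unless something else is named, an energy here is an electronic energy at B3LYP-D3(BJ)/def2-SVP in the gas phase, and a barrier is counted from the reactant at its lowest located minimum. The climb from the vinyl ether to the chair comes out as a 27.7 kcal/mol barrier in electronic energy above the reactant at its lowest located minimum at B3LYP-D3(BJ)/def2-SVP in the gas phase. Keeping the name of that level and changing only its basis set, the calculation finds a 26.4 kcal/mol barrier in electronic energy above the reactant at its lowest located minimum at B3LYP-D3(BJ)/def2-TZVP//B3LYP-D3(BJ)/def2-SVP in the gas phase. Next in the row of levels stands a 30.4 kcal/mol barrier in electronic energy above the reactant at its lowest located minimum at PBE0-D3(BJ)/def2-SVP//B3LYP-D3(BJ)/def2-SVP in the gas phase. Then comes a 33.9 kcal/mol barrier in electronic energy above the reactant at its lowest located minimum at M06-2X/6-31G(d)//B3LYP-D3(BJ)/def2-SVP in the gas phase. The remaining two levels share one name and differ in basis set. One of them yields a 34.6 kcal/mol barrier in electronic energy above the reactant at its lowest located minimum at ωB97X-D/def2-SVP//B3LYP-D3(BJ)/def2-SVP in the gas phase. Its partner yields a 32.7 kcal/mol barrier in electronic energy above the reactant at its lowest located minimum at ωB97X-D/6-311+G(d,p)//B3LYP-D3(BJ)/def2-SVP in the gas phase.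

The reaction energy deserves a paragraph of its own. For the geometry's own level the result is a reaction energy of -16.9 kcal/mol in electronic energy between the separate, relaxed molecules of the two sides at B3LYP-D3(BJ)/def2-SVP in the gas phase. What do two of the other levels say of it? One single point has a reaction energy of -15.7 kcal/mol in electronic energy between the separate, relaxed molecules of the two sides at M06-2X/6-31G(d)//B3LYP-D3(BJ)/def2-SVP in the gas phase. Another has a reaction energy of -18.9 kcal/mol in electronic energy between the separate, relaxed molecules of the two sides at ωB97X-D/6-311+G(d,p)//B3LYP-D3(BJ)/def2-SVP in the gas phase.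

Now to your question proper, the shifts of the barrier, in the same order of levels. Set against B3LYP-D3(BJ)/def2-SVP, B3LYP-D3(BJ)/def2-TZVP//B3LYP-D3(BJ)/def2-SVP lowers the barrier, counted from the reactant at its lowest located minimum, by 1.3 kcal/mol, both in electronic energy in the gas phase. Set against B3LYP-D3(BJ)/def2-SVP, PBE0-D3(BJ)/def2-SVP//B3LYP-D3(BJ)/def2-SVP raises the barrier, counted from the reactant at its lowest located minimum, by 2.7 kcal/mol, both in electronic energy in the gas phase. Set against B3LYP-D3(BJ)/def2-SVP, M06-2X/6-31G(d)//B3LYP-D3(BJ)/def2-SVP raises the barrier, counted from the reactant at its lowest located minimum, by 6.1 kcal/mol, both in electronic energy in the gas phase. Set against B3LYP-D3(BJ)/def2-SVP, ωB97X-D/def2-SVP//B3LYP-D3(BJ)/def2-SVP raises the barrier, counted from the reactant at its lowest located minimum, by 6.9 kcal/mol, both in electronic energy in the gas phase. Set against B3LYP-D3(BJ)/def2-SVP, ωB97X-D/6-311+G(d,p)//B3LYP-D3(BJ)/def2-SVP raises the barrier, counted from the reactant at its lowest located minimum, by 4.9 kcal/mol, both in electronic energy in the gas phase.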